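Which groups sit on and next to the reacting atoms can be read from the drawing of the step: `CCC(=O)[N-:1][N+:4](C)=[CH2:9].CS[C:2]#[C:3]C>>CCC(=O)[N:1]1[N:4](C)[CH2:9][C:3](C)=[C:2]1SC`. As drawn, from left to right, this step is a 1,3-dipolar cycloaddition of an azomethine imine to an alkyne.

The azomethine imine `[CH2:9]=[N+:4](C)[N-:1]C(=O)CC` presents three reacting atoms in a row: N1, N4 and C9. N1 carries the formal negative charge and a propanoyl group, whose carbonyl carbon is bonded directly to N1 and bears an ethyl chain. N4 carries the formal positive charge and a methyl group, and it is double-bonded to C9, a methylene end with two hydrogens. In the alkyne `C[C:3]#[C:2]SC`, C2 and C3 are joined by a triple bond; C2 carries a methylthio group through its sulfur atom, and C3 carries a methyl group. Neither alkyne carbon bears a hydrogen. The product `CCC(=O)[N:1]1[C:2](SC)=[C:3](C)[CH2:9][N:4]1C` has a five-membered ring of N1, N4, C9, C3 and C2, and it carries no formal charge. Two bonds form: C9-C3 joins the methylene end to the methyl-bearing alkyne carbon, and N1-C2 joins the acylated nitrogen to the sulfur-bearing one. No bond breaks outright. C9-N4 drops to a single bond, and C3-C2 stands as a double bond in the ring. N1 now has three neighbours: the carbonyl carbon, N4 and C2.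

One set of geometries, optimised at B3LYP-D3(BJ)/def2-SVP, serves both levels; a reaction energy is the difference between the separate, relaxed molecules of the two sides; the energies are electronic, in the gas phase. The reaction energy of this step is -51.3 kcal/mol at B3LYP/def2-SVP, -62.3 kcal/mol at B3LYP-D3(BJ)/def2-SVP; that is a shift of -11.0 kcal/mol. In this class, with 137 steps counted, the shift has a median of -7.9 kcal/mol, eight of ten from -9.4 kcal/mol to -6.8 kcal/mol; this step, one of those counted, lies under that span. For a further step in this class, take 7.9 kcal/mol off its reaction energy at B3LYP/def2-SVP to estimate the one at B3LYP-D3(BJ)/def2-SVP, give or take 1.5 kcal/mol, that span's farthest reach from its median; it is the shift's spread that the margin measures: how near either level comes to the true value is another matter. Worked on this step, -51.3 kcal/mol less 7.9 kcal/mol makes -59.2 kcal/mol; the value computed at B3LYP-D3(BJ)/def2-SVP is -62.3 kcal/mol, a gap of 3.1 kcal/mol, outside the margin.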